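`C[N@@H+:3](C1CC1)[BH3-:5].O=[C:1]=[O:9]`

On the left of the drawn step, N3 carries a methyl group, a cyclopropyl ring, H3 and the boron atom B5, and B5 carries H5 beside two further hydrogens. The partner is carbon dioxide, with C1 between two oxygens, one of them O9. The step is drawn as `C[N@@H+:3](C1CC1)[BH3-:5].O=[C:1]=[O:9]>>C[N:3](C1CC1)[BH2:5].O=[CH:1][OH:9]`. The step drawn here, read from left to right, is a transfer of two hydrogens from an amine borane to carbon dioxide. Two bonds form, H5-C1 and H3-O9, and two break, B5-H5 and H3-N3.

The forecaster reasoned that the methyl and cyclopropyl groups would ease the hydride delivery from boron by making the nitrogen a better donor. It reasoned that carbon dioxide would stay a poor hydride acceptor because it would have to bend. On the energy balance, the forecaster judged that losing the adduct and converting carbon dioxide would roughly cancel. It expected the substituted boron-nitrogen product to tip that balance a little toward the products.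

How high does the climb stand? Here the level is ωB97M-V/def2-TZVP//B3LYP-D3(BJ)/def2-SVP in the gas phase, energies are told in electronic energy and a barrier is measured from the separated molecules, save where something else is named. The calculation gives a barrier of 22.1 kcal/mol above the separated molecules, in electronic energy at ωB97M-V/def2-TZVP//B3LYP-D3(BJ)/def2-SVP in the gas phase. As to the climb itself, the blind forecast of 28.0 kcal/mol for the barrier in electronic energy above the separated molecules at ωB97M-V/def2-TZVP//B3LYP-D3(BJ)/def2-SVP in the gas phase proved 5.9 kcal/mol too high.

The two partners also form a complex, and that minimum offers a second place to start the count. Taken from there, the same saddle point carries a barrier of 28.1 kcal/mol above the complex of the two partners, in electronic energy at ωB97M-V/def2-TZVP//B3LYP-D3(BJ)/def2-SVP in the gas phase. The distance between the two zeros can also be read at the level that supplied the geometries. Counted from the complex of the two partners the barrier in electronic energy at B3LYP-D3(BJ)/def2-SVP in the gas phase is 7.7 kcal/mol higher than counted from the separated molecules. The depth of the complex is no sharp number here: in a double-zeta basis close partners borrow each other's basis functions, and that lowers both the complex and the transition state by a few kcal/mol against the separated molecules.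

The next thing to vary is the method, with the structures held fixed. This question concerns one zero only. Level after level on the same structures (the saddle point and the minima on both sides, from B3LYP-D3(BJ)/def2-SVP), the barrier in electronic energy above the separated molecules in the gas phase reads 14.8 kcal/mol at B3LYP-D3(BJ)/def2-SVP, 17.4 kcal/mol at B3LYP-D3(BJ)/6-31G(d), 21.1 kcal/mol at ωB97X-D/6-311+G(d,p) and 22.1 kcal/mol at ωB97M-V/def2-TZVP. Two of those readings can also be stated as shifts. With B3LYP-D3(BJ)/def2-SVP as the reference, B3LYP-D3(BJ)/6-31G(d)//B3LYP-D3(BJ)/def2-SVP gives a barrier, counted from the separated molecules, that is 2.6 kcal/mol higher, in electronic energy in the gas phase. Likewise, with B3LYP-D3(BJ)/def2-SVP as the reference, ωB97X-D/6-311+G(d,p)//B3LYP-D3(BJ)/def2-SVP gives a barrier, counted from the separated molecules, that is 6.3 kcal/mol higher, in electronic energy in the gas phase.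

There remains the question of where the step leads. The path ends with a 5.3 kcal/mol reaction energy between the minima at the two ends of the path, in electronic energy at ωB97M-V/def2-TZVP//B3LYP-D3(BJ)/def2-SVP in the gas phase. The same minima show a 4.2 kcal/mol reaction energy between the minima at the two ends of the path, in electronic energy at B3LYP-D3(BJ)/def2-SVP in the gas phase. The separate molecules show a 0.3 kcal/mol reaction energy between the separate, relaxed molecules of the two sides, in electronic energy at ωB97M-V/def2-TZVP//B3LYP-D3(BJ)/def2-SVP in the gas phase. The blind forecast of -4.0 kcal/mol for the reaction energy in electronic energy between the separate, relaxed molecules of the two sides at ωB97M-V/def2-TZVP//B3LYP-D3(BJ)/def2-SVP in the gas phase proved 4.3 kcal/mol too low.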